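The reaction as drawn is `c1(ccc(-[c:3]2[n:8][n:1][c:9]([n:10][n:5]2)C)cc1)C(Nc1c2ncn(c2ccn1)CCO)=O.[CH:4]1=[CH:6][C@@H]2C[C@H]1CC2>>[C@:3]12(c3ccc(C(Nc4c5ncn(c5ccn4)CCO)=O)cc3)[N:5]=[N:10][C@:9]([N:1]=[N:8]2)(C)[C@H:4]2[C@H]3C[C@H](CC3)[C@@H:6]12`. In the substrate a six-membered ring holds C9, N10, N5, C3, N8 and N1. C9 carries a methyl group, and C3 carries the aryl ring with its amide group. The norbornene offers the double bond C6-C4.

The reaction is a cycloaddition of an alkene to a tetrazine, as far as the bicycle that still holds nitrogen.

Which bonds are new? C3-C6 and C9-C4 form. In the product C6-C4 is drawn as a single bond, and N10-N5 and N8-N1 are drawn as double bonds.

What might someone expect from the structures? The forecaster was shown the structures, the bonds that change, the method and what was asked, but no number. The forecaster assumed that both new carbon-carbon bonds would form in one transition state. It reasoned that the tetrazine ring would have a very low empty orbital with large coefficients on C3 and C9. It thought that the aryl ring with its amide group would lower this orbital a little further, and it thought that the methyl group would raise it slightly. The forecaster judged that the pre-pyramidalised alkene carbons would reduce the cost of distortion. It expected attraction between the two partners in the gas phase to help as well. The forecaster concluded that these effects would keep the barrier down.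

What shape should the transition state have? The forecaster expected an early structure. It reasoned that the aryl ring would make C3 somewhat more electrophilic, and it thought that the methyl group would make C9 less so. It expected C3-C6 to be slightly ahead of C9-C4. It concluded that the gap should stay small, since the two alkene ends would be nearly equivalent.

How high is the barrier? A neural network potential named OrbMol v2 provided geometries and energies. The potential stands in for ωB97M-V with def2-TZVPD. A small network taught on related steps at the potential's target DFT level corrected geometries and energies alike. Gas-phase electronic energy is meant, measured from the separated molecules. The computation shows an 8.3 kcal/mol barrier. The blind guess of 9.0 kcal/mol for the barrier lies 0.7 kcal/mol over the calculated value. One initial conformer underlies the barrier.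

How much energy separates the two sides? The step comes with an energy change of -28.6 kcal/mol, between the separated, relaxed molecules of both sides.

Next come the bonds at the saddle point. GFN2-xTB gave both the charges and the Wiberg bond orders. How far have the bonds changed there? The two new bonds show a C3-C6 bond order of 0.26 in the transition structure and a C9-C4 bond order of 0.30. The alkene bond has a C6-C4 bond order of 1.52. Around C3 the ring bonds show an N5-C3 bond order of 1.22 and a C3-N8 bond order of 1.26. Around C9 the computed structure shows a C9-N10 bond order of 1.21 and a C9-N1 bond order of 1.25. The two nitrogen-nitrogen bonds stand at an N10-N5 bond order of 1.56 and an N8-N1 bond order of 1.51.

Where does the charge sit? The substrate has taken up electron density at the saddle point, and the norbornene has given up electron density at the transition state.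

What lengths do the new bonds reach in the product? Computed values are C3-C6 at 1.56 Å at the path's product end and C9-C4 at 1.55 Å at the path's end.

How far apart are the reacting carbons at the transition state? The optimised structure has C3-C6 at 2.20 Å at the saddle point. The forecast of 2.20 Å for C3-C6 is exactly the calculated value. The partner bond across the ring has a C9-C4 separation of 2.14 Å at the transition state. The guess of 2.27 Å for C9-C4 is 0.13 Å longer than the calculated value. The guess that C3-C6 would be slightly ahead did not hold, since C9-C4 is the shorter bond at the saddle point.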